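I start with what is drawn. In `CC[C:6](C)=[N+:8]=[N-:1]` the carbon C6 carries an ethyl group and a methyl group and is tied to N8, which is tied to the terminal N1. The other molecule, `[CH:3]#[CH:5]`, has only hydrogens on C3 and C5. Two new bonds are needed: C6-C3 forms and N1-C5 forms. That closes the ring of `CC[C@:6]1(C)[CH:3]=[CH:5][N:1]=[N:8]1`, where C6 has four carbon or nitrogen neighbours and no hydrogen. The reacting atoms make a ring of five atoms at the saddle point.

Now the height, by eye. The forecaster reasoned that the alkyl groups on the diazo carbon would help the orbital interaction with the alkyne slightly. It reasoned that the same two groups would get in the way of the new carbon-carbon bond. The forecaster judged the alkyne to give no strong push either way, so it expected an ordinary barrier for this kind of ring closure. For the reaction energy the forecaster expected a strongly negative value, since it thought the second pi bond of the alkyne weak. It reasoned that the quaternary carbon would bar the ring from rearranging to a more stable form, so the release should be capped.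

I need a convention before any number: energies are given in electronic energy at ωB97M-V/def2-TZVP//B3LYP-D3(BJ)/def2-SVP in the gas phase, unless something else is named, and a barrier is counted from the separated molecules. For the climb I get an 11.7 kcal/mol barrier in electronic energy above the separated molecules at ωB97M-V/def2-TZVP//B3LYP-D3(BJ)/def2-SVP in the gas phase. On that height, the blind forecast of 14.0 kcal/mol for the barrier in electronic energy above the separated molecules at ωB97M-V/def2-TZVP//B3LYP-D3(BJ)/def2-SVP in the gas phase lies 2.3 kcal/mol over the calculated value. The product side comes out as a reaction energy in electronic energy between the separate, relaxed molecules of the two sides at ωB97M-V/def2-TZVP//B3LYP-D3(BJ)/def2-SVP in the gas phase that comes to -59.9 kcal/mol. The blind forecast of -50.0 kcal/mol for the reaction energy in electronic energy between the separate, relaxed molecules of the two sides at ωB97M-V/def2-TZVP//B3LYP-D3(BJ)/def2-SVP in the gas phase lies 9.9 kcal/mol over the calculated value.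

Next I change the kind of energy, one step at a time. With the vibrations' ground level included, going from electronic energy to electronic energy with zero-point energy at B3LYP-D3(BJ)/def2-SVP in the gas phase raises the barrier, counted from the separated molecules, by 1.2 kcal/mol. The enthalpy of activation is the enthalpy of the saddle point minus that of the starting molecules, thermal terms included. Here going from electronic energy to enthalpy at B3LYP-D3(BJ)/def2-SVP in the gas phase moves the barrier, counted from the separated molecules, by 0.2 kcal/mol, which counts as about the same. Then the free energy: going from electronic energy to free energy (harmonic, 1 atm) at B3LYP-D3(BJ)/def2-SVP in the gas phase raises the barrier, counted from the separated molecules, by 11.6 kcal/mol. With the soft vibrations treated separately, going from electronic energy to free energy (low modes after Grimme, 1 atm) at B3LYP-D3(BJ)/def2-SVP in the gas phase raises the barrier, counted from the separated molecules, by 11.5 kcal/mol. I commit to one free-energy figure at the other standard state, and it is a 21.3 kcal/mol barrier in free energy (low modes after Grimme, 1 M) above the separated molecules at ωB97M-V/def2-TZVP//B3LYP-D3(BJ)/def2-SVP in the gas phase.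

Now the same geometries with other methods: on the geometries optimised at B3LYP-D3(BJ)/def2-SVP, the saddle point's and those of the minima on both sides, the barrier in electronic energy above the separated molecules in the gas phase comes to 8.7 kcal/mol at B3LYP-D3(BJ)/def2-SVP, 12.9 kcal/mol at B3LYP/6-31G(d), 10.4 kcal/mol at M06-2X/6-31G(d), 11.4 kcal/mol at ωB97X-D/def2-SVP and 11.7 kcal/mol at ωB97M-V/def2-TZVP. Last, the surroundings. For acetonitrile, going from the gas phase to the SMD (solvation model based on density) continuum model of acetonitrile at B3LYP-D3(BJ)/def2-SVP, in electronic energy, moves the barrier, counted from the separated molecules, by 0.4 kcal/mol, which counts as about the same. For toluene, going from the gas phase to the SMD (solvation model based on density) continuum model of toluene at B3LYP-D3(BJ)/def2-SVP, in electronic energy, moves the barrier, counted from the separated molecules, by 0.3 kcal/mol, which counts as about the same.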